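`C[C:7]#[N+:6][CH2-:8].CC[C:5]#[C:9]C>>CC[C:5]1=[C:9](C)[CH2:8][N:6]=[C:7]1C`

`C[C:7]#[N+:6][CH2-:8].CO[C:5]#[C:9]C>>CO[C:5]1=[C:9](C)[CH2:8][N:6]=[C:7]1C`

Read from left to right, both reactions drawn here are of one class: each is a 1,3-dipolar cycloaddition of a nitrile ylide to an alkyne.

What stays the same in both reactions is the nitrile ylide: a chain of C7, N6 and C8, with a methyl group on C7, a formal plus charge on N6 and a formal minus charge on the methylene end, C8. Its partner in each case is an internal alkyne, C5 triple-bonded to C9, with a methyl group on C9. In both reactions C7-C5 forms and C8-C9 forms, and no bond breaks. C5-C9 and N6-C7 each drop to a double bond. The one change is the group on C5, an atom that gains a bond: the ethyl member carries an ethyl group there, the methoxy member a methoxy group, bonded to C5 through its oxygen. Each product is a five-membered ring of four carbons and one nitrogen, with one carbon-carbon double bond and one carbon-nitrogen double bond. Each ring carries two methyl groups, plus the ethyl or methoxy group of its member.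

Both members' barriers are counted from the separated molecules; each structure is the one optimised at B3LYP-D3(BJ)/def2-SVP, whatever the level of its energy; which barrier is the lower is said only for gaps over 1.0 kcal/mol; every barrier below is an electronic energy in the gas phase.

For the ethyl member the barrier at M06-2X/def2-TZVP is 12.0 kcal/mol, for the methoxy member it is 9.6 kcal/mol; between the two lies a gap of 2.4 kcal/mol, the methoxy member being the lower.

The ethyl member comes to a barrier of 11.5 kcal/mol at ωB97M-V/def2-TZVP, the methoxy member to one of 9.4 kcal/mol: the two lie 2.1 kcal/mol apart, and the methoxy member has the lower barrier.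

The barriers move by -0.5 kcal/mol for the ethyl member and by -0.2 kcal/mol for the methoxy member between M06-2X/def2-TZVP and ωB97M-V/def2-TZVP; the gap, the methoxy member's barrier less the ethyl member's, goes from -2.4 kcal/mol to -2.1 kcal/mol: a move of 0.3 kcal/mol.

Across 327 counted pairs of 302 reactions in this class, 0.4 kcal/mol is the median size of a barrier's move and 0.2 kcal/mol that of a gap's; eight of ten gaps move by 0.3 kcal/mol or less; where the gap is called at M06-2X/def2-TZVP, in 203 pairs, the order holds at ωB97M-V/def2-TZVP in 195, turns in none and is too close to call in 8; this pair is among those counted.

With a further pair of the class in view, take the gap at M06-2X/def2-TZVP as the estimate of the gap at ωB97M-V/def2-TZVP, usually to within 0.3 kcal/mol; a single barrier is another matter: its median move, 0.4 kcal/mol, is at least twice the gap's, 0.2 kcal/mol; these numbers are on the change of level alone, not on how true either level is.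

For this pair the gap's move is 0.3 kcal/mol: within the 0.3 kcal/mol that covers eight cases of ten; the methoxy member has the lower barrier at M06-2X/def2-TZVP and at ωB97M-V/def2-TZVP alike: the order holds.

How often such an estimate holds was counted on some computed cases of the class; for further cases it may hold less often.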